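What sits on the reacting atoms, before anything happens? The reaction as drawn is `C/[CH:4]=[CH:6]/[CH:7]=[CH:8]/Cl.c1cc(C[CH:9]=[O:3])co1>>C[C@H:4]1[CH:6]=[CH:7][C@@H:8](Cl)[O:3][C@H:9]1Cc1ccoc1`. C4 carries a methyl group, C8 carries a chlorine, C9 carries a furylmethyl group, and O3 is the aldehyde oxygen, double-bonded to C9. C6 and C7 link C4 to C8. In the drawn product a ring of six atoms holds C4, C6, C7, C8, O3 and C9.

What has to change? C4-C9 forms and C8-O3 forms. C6-C7 rises to a double bond, C4-C6 drops to a single bond, C7-C8 drops to a single bond and C9-O3 drops to a single bond. The step drawn here, read from left to right, is a hetero-Diels-Alder reaction of a diene with a heterodienophile.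

How high should the climb be, from these structures alone? The forecaster reasoned that the furylmethyl group would leave the carbonyl essentially unactivated. It thought the orbital match between diene and aldehyde would be poor. It judged that the carbonyl pi bond would be strong. On the reaction energy the forecaster argued that two pi bonds would be traded for two sigma bonds. It reasoned that the diene would lose its conjugation and that the oxygen and chlorine on C8 would stabilize the product. It expected a downhill step kept in check by the strong carbonyl pi bond.

A convention comes first: unless the sentence names something else, read every energy as electronic energy at ωB97M-V/def2-TZVP on geometries from B3LYP-D3(BJ)/def2-SVP in the gas phase and every barrier as measured from the separated molecules. How high, then, is the saddle point? The calculation finds a barrier that comes to 23.5 kcal/mol in electronic energy above the separated molecules at ωB97M-V/def2-TZVP//B3LYP-D3(BJ)/def2-SVP in the gas phase. The blind forecast of 32.0 kcal/mol for the barrier in electronic energy above the separated molecules at ωB97M-V/def2-TZVP//B3LYP-D3(BJ)/def2-SVP in the gas phase came out 8.5 kcal/mol too high.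

From where else can the count start? The two partners also form a complex, and the count from there yields a barrier that comes to 27.0 kcal/mol in electronic energy above the complex of the two partners at ωB97M-V/def2-TZVP//B3LYP-D3(BJ)/def2-SVP in the gas phase. How far apart do the two zeros lie? Counted from the complex of the two partners the barrier in electronic energy at B3LYP-D3(BJ)/def2-SVP in the gas phase is 5.0 kcal/mol higher than counted from the separated molecules. The depth of the complex is no sharp number here: in a double-zeta basis close partners borrow each other's basis functions, and that lowers both the complex and the transition state by a few kcal/mol against the separated molecules.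

Now the geometries stay and the level changes: the barrier in electronic energy above the separated molecules in the gas phase, always with the saddle point and the minima on both sides as optimised at B3LYP-D3(BJ)/def2-SVP, comes to 18.1 kcal/mol at B3LYP-D3(BJ)/def2-SVP, 18.0 kcal/mol at B3LYP-D3(BJ)/6-31G(d), 21.7 kcal/mol at M06-2X/6-311+G(d,p), 22.7 kcal/mol at ωB97X-D/6-311+G(d,p) and 23.5 kcal/mol at ωB97M-V/def2-TZVP. How far does each move from the geometry's own level? With B3LYP-D3(BJ)/def2-SVP as the reference, B3LYP-D3(BJ)/6-31G(d)//B3LYP-D3(BJ)/def2-SVP moves the barrier, counted from the separated molecules, by no more than 0.1 kcal/mol, in electronic energy in the gas phase: the two values count as about the same. Next, with B3LYP-D3(BJ)/def2-SVP as the reference, M06-2X/6-311+G(d,p)//B3LYP-D3(BJ)/def2-SVP gives a barrier, counted from the separated molecules, that is 3.6 kcal/mol higher, in electronic energy in the gas phase. Last, with B3LYP-D3(BJ)/def2-SVP as the reference, ωB97X-D/6-311+G(d,p)//B3LYP-D3(BJ)/def2-SVP gives a barrier, counted from the separated molecules, that is 4.6 kcal/mol higher, in electronic energy in the gas phase.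

Where does the step lead? The path has a reaction energy that comes to -19.1 kcal/mol in electronic energy between the minima at the two ends of the path at ωB97M-V/def2-TZVP//B3LYP-D3(BJ)/def2-SVP in the gas phase. The same path shows a reaction energy that comes to -17.8 kcal/mol in electronic energy between the minima at the two ends of the path at B3LYP-D3(BJ)/def2-SVP in the gas phase. The two sides have a reaction energy that comes to -26.2 kcal/mol in electronic energy between the separate, relaxed molecules of the two sides at ωB97M-V/def2-TZVP//B3LYP-D3(BJ)/def2-SVP in the gas phase. The blind forecast of -18.0 kcal/mol for the reaction energy in electronic energy between the separate, relaxed molecules of the two sides at ωB97M-V/def2-TZVP//B3LYP-D3(BJ)/def2-SVP in the gas phase came out 8.2 kcal/mol too high.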